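Start with what hangs on the reacting atoms, reading straight off the drawing: `C/[C:8](C1CCCC1)=[S+:6]\[O-:5].CC(=O)[C:4]#[CH:7]>>CC(=O)[C:4]1=[CH:7][C@@:8](C)(C2CCCC2)[S:6][O:5]1`. In `C/[C:8](C1CCCC1)=[S+:6]\[O-:5]`, C8 carries a methyl group and a cyclopentyl ring, and its third link is a double bond to S6. S6 bears a formal plus charge and has O5 as its other neighbour; O5 bears a formal minus charge and nothing else is attached to it. So the reacting part of this partner is a three-atom chain, C8, S6, O5, with a carbon at one end and an oxygen at the other, and both carbon substituents stand on C8. In `CC(=O)[C:4]#[CH:7]`, C4 and C7 are joined by a triple bond. C7 is the terminal carbon and carries one hydrogen; C4 carries the acetyl group, so the ketone carbon is directly attached to the triple bond.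

Which end goes where? The product settles it: `CC(=O)[C:4]1=[CH:7][C@@:8](C)(C2CCCC2)[S:6][O:5]1`. Its ring has five atoms, C4, C7, C8, S6 and O5, so the two ends of the chain have bonded to the two carbons of the triple bond. O5 ends up on C4, the carbon with the acetyl group, and C8 ends up on C7, the carbon with the hydrogen. In the same step C8-C7 and O5-C4 form, C8-S6 drops to a single bond and C7-C4 drops to a double bond. The link S6-O5 is drawn single on both sides, and the formal charges are gone from the drawing. C8 now has four different neighbours, namely methyl, cyclopentyl, C7 and S6, and it is a stereocentre as drawn. At the saddle point the reacting atoms form a ring of five atoms. How high is that pass?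

Energies are electronic, at B3LYP-D3(BJ)/def2-SVP; the barrier is counted from the complex of the two partners; each number in a solvent rests on single points at the gas-phase geometries and is set against the gas phase; 0.5 kcal/mol or less counts as about the same. For this step the calculation finds a barrier of 15.5 kcal/mol in the gas phase. Acetonitrile raises the barrier by 1.0 kcal/mol in the conductor-like model and raises it by 0.6 kcal/mol in SMD. Toluene raises the barrier by 0.6 kcal/mol in the conductor-like model and raises it by 0.3 kcal/mol in SMD: the second counts as about the same as in the gas phase. Between the two solvents in the conductor-like model the barrier differs by 0.4 kcal/mol, which counts as about the same. Charges are IAO charges. The labelled atoms are C4 and C7 of the triple bond and C8, S6 and O5 of the chain: C8-C7 and O5-C4 form at them, C8-S6 drops to a single bond and C7-C4 drops to a double bond. Signs aside, the labelled atoms bear 0.39 e less charge at the transition state than at the reactant end of the path. In every 100 steps computed alike whose labelled atoms bear over 0.10 e less charge, signs aside, at the transition state, acetonitrile in the conductor-like model lowers the barrier in 31, raises it in 33 and leaves it about the same in 36: this step belongs to the 33 with the higher barrier; in SMD acetonitrile raises this step's barrier. The def2-SVP basis is too small for the bonds of oxidised sulfur. This step's gas-phase barrier is better taken from ωB97M-V/def2-TZVP, which on the same geometries gives 23.7 kcal/mol.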